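This case concerns one reaction, `Cc1ccc(-[n:4]2[n:6][n:2][c:9](-c3ccccc3)[n:8]2)cc1>>Cc1ccc([N-:4][N+:8]#[C:9]c2ccccc2)cc1.[N:6]#[N:2]`. As drawn, from left to right, this step is a loss of dinitrogen from a 2-substituted tetrazole to a nitrile imine. The bonds to be broken are C9-N2 and N4-N6, and none has to be made between atoms that start apart. The reactant is built on a five-membered ring of four nitrogens and one carbon, met in the order N4, N6, N2, C9, N8. N4 carries a phenyl ring with a methyl group para to the point of attachment, and C9 carries an unsubstituted phenyl ring. N6, N2 and N8 carry no substituent, and the reactant as drawn has no formal charges. C9-N2 ties N2 to the ring carbon, and N4-N6 ties N6 to the nitrogen bearing the methyl-substituted phenyl ring. Cutting both releases N6 and N2 as one molecule of dinitrogen, in which N6-N2 is drawn as a triple bond. The other product is an open chain of three atoms, N4, N8 and C9, with one of the aryl rings at each end. Its drawing places a formal negative charge on N4 and a formal positive charge on N8, and C9-N8 is drawn as a triple bond. C9 in this chain is bonded to N8 and to its phenyl ring, and bears no hydrogen. The chain is neutral overall. No structure was relaxed in a solvent model: each such model acts on the gas-phase geometries as they are; the level is B3LYP-D3(BJ)/def2-SVP throughout, and the kind of energy is electronic; as its zero a barrier has the reactant at its lowest located minimum. This step has a barrier of 39.0 kcal/mol in the gas phase and one of 40.6 kcal/mol in a conductor-like polarizable continuum model of acetonitrile, and the shift is +1.6 kcal/mol. Among the steps counted for the class, 274 in all, eight of ten shifts lie from +1.0 kcal/mol to +3.6 kcal/mol, around a median of +3.0 kcal/mol; this step belongs to those counted and lies within that span. With a further step of the class in view, its barrier in the gas phase plus 3.0 kcal/mol stands for the one in the conductor-like model of acetonitrile, the margin being 2.0 kcal/mol (so far does the span reach from its median); the margin takes up the spread of the shift: how near a continuum model comes to a real solvent is another matter; with 2.0 kcal/mol of margin on 3.0 kcal/mol, eight cases of ten share the sign of the shift, while its size runs from +1.0 kcal/mol to +3.6 kcal/mol. On the present step 39.0 kcal/mol plus 3.0 kcal/mol comes out at 42.0 kcal/mol; in the conductor-like model of acetonitrile the calculation finds 40.6 kcal/mol; the gap, 1.4 kcal/mol, lies inside the margin; with nothing added the gap would be 1.6 kcal/mol.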